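Notes on one step, so I can rebuild the reasoning later: `O=[c:1]1[o:6][n:8][c:5](-[c:9]2ccc(C(F)F)s2)[o:2]1>>O=[C:1]=[O:6].FC(F)c1cc[c:9]([N:8]=[C:5]=[O:2])s1`.

The forecaster's first thought was that the weak N8-O6 bond would be the trigger. C1 should shed O2 and leave as carbon dioxide as that bond stretched. C9 should slide from C5 over to N8 in the same step. The forecaster reasoned that this shift inside the one step would hold the barrier down. The forecaster judged the thiophene carbon C9 to be electron-rich, which would make it a good migrating group. The difluoromethyl group was thought to trim that aptitude only slightly. For the transition state the forecaster expected N8-O6 to be substantially broken already, while C9-C5 would have only begun to lengthen. The forecaster argued that the nitrogen-oxygen bond would have to give way considerably before the shift of C9 set in. It concluded that the transition state would be central. The forecaster inferred one figure for the barrier from the good migrating group on this ring.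

Back to the drawing itself. The reactant holds a five-membered ring. Going round it gives C1, O6, N8, C5, O2 and back to C1. C1 bears the exocyclic oxygen. C5 bears the thiophene through C9, and the difluoromethyl group sits on the other ring carbon next to sulfur. On the right of the arrow, C1 keeps O6 and the exocyclic oxygen as carbon dioxide. N8 bonds to both C9 and C5, and C5 keeps O2. One bond forms, C9-N8. Three break: C9-C5, N8-O6 and C1-O2. The step drawn here, read from left to right, is a loss of carbon dioxide from a dioxazolone to an isocyanate (the Lossen type).

Now the saddle point, distance by distance. How far has the bond carrying the thiophene stretched? The calculation has C9-C5 at 1.44 Å at the reactant end of the path and C9-C5 at 1.50 Å at the transition state. The forecast of 1.75 Å for C9-C5 proved 0.25 Å too long.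

Next, the ring bond between nitrogen and oxygen. The optimised structures give N8-O6 at 1.41 Å at the reactant end of the path and N8-O6 at 1.92 Å at the transition state. The forecast of 1.95 Å for N8-O6 proved 0.03 Å too long, which counts as a hit.

Two distances remain. On the other side of the ring, the path runs through C1-O2 at 1.39 Å at the reactant end of the path and C1-O2 at 2.12 Å at the transition state. The one bond that forms appears as C9-N8 at 2.12 Å and C9-N8 at 1.37 Å at the product end of the path.

How much bonding is left in each of these? The bond orders are of Wiberg's kind, in the IAO basis and the charges are IAO charges, at B3LYP-D3(BJ)/def2-SVP. The bond order of C9-C5 at the transition state, 0.90, is larger than that of N8-O6, 0.36. The bond order of C1-O2 at the transition state, 0.20, is smaller than that of N8-O6, 0.36. The bond that forms carries a C9-N8 bond order of 0.18 at the transition state. The two carbon-oxygen bonds that stay give a C5-O2 bond order of 1.50 and an O6-C1 bond order of 1.66.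

What about the two ring oxygens? O2 carries -0.30 e on O2 at the reactant end of the path and -0.47 e on O2 at the transition state. O6 has -0.21 e on O6 at the reactant end of the path and -0.30 e on O6 at the transition state.

Then the progress of each bond. N8-O6 has covered 64% of the way to its product bond order, and C1-O2 has covered 79% of the way to its product bond order. C9-N8 has covered 15% of the way to its product bond order, and C9-C5 has covered 18% of the way to its product bond order. Along the path C9-C5 lags behind N8-O6, and along the path C1-O2 changes before C9-N8. The four forming and breaking bonds have made 44% of their change in bond order on average at the transition state, with a synchronicity of 0.59 at the transition state. The blind forecast that the transition state would be central holds: the saddle point is central. The path runs in one stage.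

Energies come last in these notes. Unless something else is named, an energy here is an electronic energy with zero-point energy at PBE0-D3(BJ)/def2-TZVP on geometries from B3LYP-D3(BJ)/def2-SVP in the gas phase and a barrier is counted from the reactant at its lowest located minimum. For the whole step, the calculation arrives at a reaction energy that comes to -38.2 kcal/mol between the separate, relaxed molecules of the two sides, in electronic energy with zero-point energy at PBE0-D3(BJ)/def2-TZVP//B3LYP-D3(BJ)/def2-SVP in the gas phase. The climb to the saddle point comes out as a 43.1 kcal/mol barrier above the reactant at its lowest located minimum, in electronic energy with zero-point energy at PBE0-D3(BJ)/def2-TZVP//B3LYP-D3(BJ)/def2-SVP in the gas phase. The blind forecast of 31.0 kcal/mol for the barrier in electronic energy with zero-point energy above the reactant at its lowest located minimum at PBE0-D3(BJ)/def2-TZVP//B3LYP-D3(BJ)/def2-SVP in the gas phase proved 12.1 kcal/mol too low.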